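`[NH:4]=[CH2:8].C#[C:1][CH:9](C)[NH2:6]`

Two bonds have to be made, C8-C1 and N4-H6, and two have to be broken, C1-C9 and H6-N6. The partners are the imine `[NH:4]=[CH2:8]` and the amine `C#[C:1][CH:9](C)[NH2:6]`. In the amine, C9 carries the alkynyl carbon C1, a methyl group and the amino nitrogen N6, which holds H6. In the imine, C8 is a methylene end and N4 is the nitrogen joined to it by a double bond. The alkynyl group is handed from C9 to C8, and H6 is handed from N6 to N4. What remains of the amine is `[H]/[N:6]=[CH:9]\C`, in which C9-N6 rises to a double bond. The imine becomes `C#[C:1][CH2:8][NH2:4]`, in which C8-N4 drops to a single bond. An imine and a primary amine stand on each side of the equation; the alkynyl group and the hydrogen have changed their carrier.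

At the saddle point the reacting atoms C1, C8, N4, H6, N6 and C9 form a ring of six atoms. The saddle point and the minima on both sides were optimised at B3LYP-D3(BJ)/def2-SVP in the gas phase, and every other level named below is a single point on those structures. How high is the barrier for this exchange, and how does the number depend on the level at which it is evaluated? On the convention, barriers are counted from the separated molecules; unless something else is named they are given in electronic energy, in the gas phase, at B3LYP-D3(BJ)/def2-SVP. At the geometry's own level the calculation finds a 38.9 kcal/mol barrier in electronic energy above the separated molecules at B3LYP-D3(BJ)/def2-SVP in the gas phase, and the balance of the step is a -4.0 kcal/mol reaction energy in electronic energy between the separate, relaxed molecules of the two sides at B3LYP-D3(BJ)/def2-SVP in the gas phase.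

The next level keeps the basis set and leaves out the dispersion term, which yields a 43.9 kcal/mol barrier in electronic energy above the separated molecules at B3LYP/def2-SVP//B3LYP-D3(BJ)/def2-SVP in the gas phase. As a shift, set against B3LYP-D3(BJ)/def2-SVP, B3LYP/def2-SVP//B3LYP-D3(BJ)/def2-SVP raises the barrier, counted from the separated molecules, by 5.0 kcal/mol, both in electronic energy in the gas phase. The reaction energy is then a -4.8 kcal/mol reaction energy in electronic energy between the separate, relaxed molecules of the two sides at B3LYP/def2-SVP//B3LYP-D3(BJ)/def2-SVP in the gas phase.

Two further levels remain, both with another basis set. One of them returns a 50.5 kcal/mol barrier in electronic energy above the separated molecules at M06-2X/def2-TZVP//B3LYP-D3(BJ)/def2-SVP in the gas phase. Here, set against B3LYP-D3(BJ)/def2-SVP, M06-2X/def2-TZVP//B3LYP-D3(BJ)/def2-SVP raises the barrier, counted from the separated molecules, by 11.6 kcal/mol, both in electronic energy in the gas phase. Its companion value for the whole step is a -3.7 kcal/mol reaction energy in electronic energy between the separate, relaxed molecules of the two sides at M06-2X/def2-TZVP//B3LYP-D3(BJ)/def2-SVP in the gas phase.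

The other comes out with a 53.3 kcal/mol barrier in electronic energy above the separated molecules at ωB97M-V/def2-TZVP//B3LYP-D3(BJ)/def2-SVP in the gas phase, alongside a -3.5 kcal/mol reaction energy in electronic energy between the separate, relaxed molecules of the two sides at ωB97M-V/def2-TZVP//B3LYP-D3(BJ)/def2-SVP in the gas phase. For this saddle point, set against B3LYP-D3(BJ)/def2-SVP, ωB97M-V/def2-TZVP//B3LYP-D3(BJ)/def2-SVP raises the barrier, counted from the separated molecules, by 14.5 kcal/mol, both in electronic energy in the gas phase.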